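`O=[C:2]1[CH2:7][CH:1]=[C:4](F)[C@@H:9](c2ccccc2)[O:3]1>>O=[C:2]=[O:3].F/[C:4]([CH:1]=[CH2:7])=[CH:9]\c1ccccc1`

`O=[C:2]1[CH2:7][CH:1]=[C:4](Cl)[C@H:9](c2ccccc2)[O:3]1>>O=[C:2]=[O:3].Cl/[C:4]([CH:1]=[CH2:7])=[CH:9]\c1ccccc1`

The two reactions drawn here belong to one class: read from left to right, each is a retro-hetero-Diels-Alder loss of carbon dioxide from a 3,6-dihydro-2-pyranone to a diene.

Same in both: the skeleton and the bonds that change. Each starting molecule is a six-membered lactone, its ring made of one oxygen and five carbons. Going round the ring: C2 is the carbonyl carbon, C7 a methylene, C1 carries one hydrogen, C4 comes next, C9 carries one hydrogen and the phenyl group, and O3 links C9 back to C2. The one carbon-carbon double bond of the ring is C1-C4. For the fluoro member and the chloro member alike, two bonds break: C7-C2 and C9-O3. As drawn, no bond forms between atoms that were apart. C7-C1 rises to a double bond, C4-C9 rises to a double bond, O3-C2 rises to a double bond, and C1-C4 drops to a single bond. The one change is the group on C4: fluorine in the fluoro member, chlorine in the chloro member. Neither breaking bond touches C4, which stays bonded to C1, C9 and the halogen; it sits directly next to C9, an atom that loses a bond. The products are carbon dioxide, built from C2, O3 and the carbonyl oxygen, and an open-chain diene running C7, C1, C4, C9, with C7 as its methylene end and the phenyl group on C9.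

One set of geometries, from B3LYP-D3(BJ)/def2-SVP, serves both kinds of energy, and the harmonic frequencies come from there too; for either member a barrier is the height above the reactant at its lowest located minimum; every barrier below is computed at B3LYP-D3(BJ)/def2-SVP in the gas phase; no lower barrier is named where the two lie within 1.0 kcal/mol; a free energy here means 298.15 K and an ideal gas at 1 atm for every molecule. In electronic energy, the fluoro member has a barrier of 33.3 kcal/mol and the chloro member one of 35.0 kcal/mol; the gap is 1.7 kcal/mol, and the lower barrier is the fluoro member's. In free energy the calculation gives 31.2 kcal/mol for the fluoro member and 32.6 kcal/mol for the chloro member; the fluoro member's is the lower by 1.4 kcal/mol. Going from electronic energy to free energy, the barrier of the fluoro member moves by -2.1 kcal/mol, that of the chloro member by -2.4 kcal/mol; with its sign, as the chloro member's barrier less the fluoro member's, the gap reads +1.7 kcal/mol and then +1.4 kcal/mol: a move of 0.3 kcal/mol. With 387 pairs of 306 reactions of this class counted, a barrier's move has a median size of 2.1 kcal/mol, a gap's move one of 0.5 kcal/mol, and eight of ten gaps move by no more than 1.1 kcal/mol; where the gap is called in electronic energy, in 267 pairs, the order holds in free energy in 242, turns in 1 and is too close to call in 24; the count holds this pair too. For a further pair of this class, the estimate of the gap in free energy is the gap in electronic energy, to within 1.1 kcal/mol in eight cases of ten; a barrier by itself moves by 2.1 kcal/mol in the median, at least twice as far as a gap (0.5 kcal/mol); none of these numbers says how accurate the harmonic treatment is. This pair's own move of the gap, 0.3 kcal/mol, lies within the 1.1 kcal/mol of eight in ten; the order of the two holds, with the fluoro member the lower in electronic energy as in free energy.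

How often such an estimate holds was counted on some computed cases of the class; for further cases it may hold less often.

Outside that comparison, on the same geometries, the more reliable ωB97M-V/def2-TZVP gives electronic barriers of 41.0 kcal/mol for the fluoro member and 42.6 kcal/mol for the chloro member.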